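On seeing `[CH2:2]=[CH:6][O:4][CH2:5]/[CH:3]=[CH:8]\c1ccc(O)cc1` beside `C=C[C@H](CC=O)c1ccc(O)cc1`, the forecaster thought of a sigmatropic shift of an allyl vinyl ether. Everything it said afterwards has to be tested against a number, and the structures come before that.

What can be read off the drawing? The chain runs C2, C6, O4, C5, C3, C8. C8 carries the hydroxyphenyl ring. C2-C8 forms. O4-C5 breaks. In the product C6-O4 rises to a double bond, the aldehyde, and C5-C3 rises to a double bond, the vinyl group. C2-C6 drops to a single bond. C3-C8 drops to a single bond. At the saddle point the reacting atoms make a ring of six atoms, in the boat shape.

How did the reasoning go from there? The forecaster reasoned that the carbon-oxygen cleavage would run somewhat ahead of the carbon-carbon closure. It thought that the allylic fragment would take on partial positive character and that the oxygen end would take on partial negative character. The forecaster argued that the aryl group on C8 should support this polarisation through benzylic delocalisation, so the forming bond was expected to be long. The boat's poorer orbital alignment should add to that length, in the forecaster's view. For the breaking bond it expected a stretch roughly midway in its progress. Weighing both coordinates, the forecaster concluded that the saddle point should lie in the middle of the path. On the barrier, the forecaster assumed that the boat would pay an eclipsing penalty between the two fragments, so the height should lie several units above that of a chair.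

What has to be known before anything else? The distance between the two carbon termini. The optimised saddle point has C2-C8 measuring 2.52 Å at the transition state, against C2-C8 measuring 1.54 Å at the product end of the path. The blind forecast of 2.35 Å for C2-C8 at the transition state came out 0.17 Å too short.

And the bond that is given up? It starts with O4-C5 measuring 1.42 Å at the reactant end of the path, and the calculation finds O4-C5 measuring 2.06 Å at the transition state. For this distance, the forecast of 1.95 Å for O4-C5 came out 0.11 Å too short, which counts as a hit.

Lengths alone do not say how far each bond has come, and a measure is needed: by bond order is meant the Wiberg bond order in the IAO basis, by charge the IAO charge, at B3LYP-D3(BJ)/def2-SVP. On that measure the saddle point shows a C2-C8 bond order of 0.26 at the transition state and an O4-C5 bond order of 0.32. Turned into progress, C2-C8 has made 26% of its change in bond order, while O4-C5 has made 66% of its change in bond order. The four bonds of the frame can be asked the same question. Computed there are a C6-O4 bond order of 1.44 and a C5-C3 bond order of 1.48. Beside them stand a C2-C6 bond order of 1.51 and a C3-C8 bond order of 1.44. What of the sequence over the whole path? Along the path O4-C5 changes before C2-C8, and along the path the bonds change in one stage.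

Where, then, does the saddle point lie? The average is the number to ask for: the two forming and breaking bonds have made 46% of their change in bond order on average at the transition state. On the position, the blind forecast that the transition state would be central holds: this is a central transition state.

The height remains, and an energy means nothing until its convention is fixed: the level is ωB97M-V/def2-TZVP//B3LYP-D3(BJ)/def2-SVP in the gas phase and the energies are given in free energy (low modes after Grimme, 1 M), unless something else is named; a barrier is counted from the minimum at the reactant end of the path. How do the two ends of the path compare? Between them lies a -15.9 kcal/mol reaction energy in free energy (low modes after Grimme, 1 M) between the minima at the two ends of the path at ωB97M-V/def2-TZVP//B3LYP-D3(BJ)/def2-SVP in the gas phase. For the climb to the boat-shaped saddle point the calculation gives a barrier in free energy (low modes after Grimme, 1 M) above the minimum at the reactant end of the path at ωB97M-V/def2-TZVP//B3LYP-D3(BJ)/def2-SVP in the gas phase that comes to 38.7 kcal/mol. Against this value, the blind forecast of 32.5 kcal/mol for the barrier in free energy (low modes after Grimme, 1 M) above the minimum at the reactant end of the path at ωB97M-V/def2-TZVP//B3LYP-D3(BJ)/def2-SVP in the gas phase came out 6.2 kcal/mol too low.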